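`C1(c2ccccc2)(C(O[C@@H](C1)C[N:6](CCC)CCC)=O)c1ccccc1.C[CH2:1][Br:3]`

The forecaster thought of the lone pair on N6 on seeing this: `C1(c2ccccc2)(C(O[C@@H](C1)C[N:6](CCC)CCC)=O)c1ccccc1.C[CH2:1][Br:3]>>C1(c2ccccc2)(C[C@H](OC1=O)C[N+:6]([CH2:1]C)(CCC)CCC)c1ccccc1.[Br-:3]`. The step is a halide displacement at carbon by a tertiary amine.

What the drawing gives me, for later: N6 bears two propyl groups and a methylene attached to a ring. That ring is a five-membered ester with two phenyl groups on one carbon. C1 is the methylene of the bromoethane, and it bears a methyl group and Br3. The N6-C1 bond forms and the C1-Br3 bond breaks. In the products N6 carries a positive charge and Br3 stands alone as bromide.

The forecaster pictured the lone pair attacking C1 from the back. It reasoned that two neutral molecules would go through a strongly dipolar transition state. The barrier should be high with nothing around to stabilise that separation of charge. The forecaster thought the branches on N6 would have to fold away from the incoming ethyl group. It expected the methyl group on C1 to hinder approach from the back. The forecaster reasoned that the large amine framework would accommodate some positive charge and offset part of this. It thought the nearby ester group and the phenyl rings might give some electrostatic help. It argued that joining two molecules into one would add a considerable free energy cost to the electronic barrier. It expected the freezing of the flexible propyl chains to cost a little more. For the geometry, the transition state should be late in the gas phase. The forecaster expected C1-Br3 to be greatly stretched for that reason. It expected N6-C1 to be fairly short but clearly longer than a finished ammonium bond.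

On to the calculation. Energies and coordinates rest on a neural network potential, OrbMol v2. Energies are gas-phase free energy (Grimme's treatment of low modes, at 298 K and 1 atm), counted from the separated molecules, where nothing else is named.

The climb for this step comes out as a barrier of 39.5 kcal/mol. The blind forecast of 36.0 kcal/mol for the barrier proved 3.5 kcal/mol too low. The barrier comes from one initial conformer.

Now the saddle point itself. GFN2-xTB supplied charges and Wiberg bond orders. The three reacting atoms show N6-C1-Br3 at 155° at the saddle. Its two changing bonds carry a bond order of 0.34 for N6-C1 at the saddle and a bond order of 0.53 for C1-Br3.

Take the forming bond: the product has N6-C1 of length 1.52 Å at the end of the path, and the saddle point has N6-C1 at 2.03 Å in the transition structure. The forecast of 2.03 Å for N6-C1 came out right to the printed digit.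

Over to the breaking bond: the reactant has C1-Br3 measuring 1.96 Å at the path's reactant end, and the saddle point has C1-Br3 at 2.56 Å at the saddle. The forecast of 2.58 Å for C1-Br3 proved 0.02 Å too long. The potential imitates ωB97M-V with def2-TZVPD.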